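`Cl/[CH:2]=[CH:3]\[CH:4]=[CH2:5].CO[C:8]1=[CH:7]CCC1=O`

Look at the ring of six atoms in which the bonds change at the saddle point: C2, C3, C4 and C5 from the diene `Cl/[CH:2]=[CH:3]\[CH:4]=[CH2:5]`, C7 and C8 from the enone `CO[C:8]1=[CH:7]CCC1=O`. You can read the changes off the drawn structures. C5-C8 forms and C2-C7 forms. C5-C4 drops to a single bond, C3-C2 drops to a single bond, and C8-C7 drops to a single bond. C4-C3 rises to a double bond. The product is `CO[C@@:8]12C(=O)CC[C@@H:7]1[C@@H:2](Cl)[CH:3]=[CH:4][CH2:5]2`, and the approach is endo. Notice what sits on the reacting carbons: chlorine on C2, the methoxy group on C8, and the ring ketone next to C8.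

Now, how high is the saddle point above the two reactants? Before any energy you need the convention: energies are given in electronic energy at B3LYP-D3(BJ)/def2-SVP in the gas phase, unless something else is named, and a barrier is counted from the separated molecules. The geometries of the saddle point and of the minima on both sides were optimised there, and every other level below is a single point on those geometries. For the climb the calculation finds a barrier in electronic energy above the separated molecules at B3LYP-D3(BJ)/def2-SVP in the gas phase that comes to 17.4 kcal/mol. And what comes back on the product side? You get a -37.0 kcal/mol reaction energy in electronic energy between the separate, relaxed molecules of the two sides at B3LYP-D3(BJ)/def2-SVP in the gas phase.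

What does the number become at another level? Take the near relative by name to begin with, where you read a barrier in electronic energy above the separated molecules at B3LYP/6-31G(d)//B3LYP-D3(BJ)/def2-SVP in the gas phase that comes to 30.9 kcal/mol. As for the shift, set against B3LYP-D3(BJ)/def2-SVP, B3LYP/6-31G(d)//B3LYP-D3(BJ)/def2-SVP raises the barrier, counted from the separated molecules, by 13.5 kcal/mol, both in electronic energy in the gas phase. Its product side shows a -26.0 kcal/mol reaction energy in electronic energy between the separate, relaxed molecules of the two sides at B3LYP/6-31G(d)//B3LYP-D3(BJ)/def2-SVP in the gas phase.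

Next in line stands a barrier in electronic energy above the separated molecules at PBE0-D3(BJ)/def2-TZVP//B3LYP-D3(BJ)/def2-SVP in the gas phase that comes to 21.9 kcal/mol. Here set against B3LYP-D3(BJ)/def2-SVP, PBE0-D3(BJ)/def2-TZVP//B3LYP-D3(BJ)/def2-SVP raises the barrier, counted from the separated molecules, by 4.5 kcal/mol, both in electronic energy in the gas phase.

Three levels remain that share a name and differ in basis set. Which comes up with the geometry's own basis set? On the same geometries you obtain a barrier in electronic energy above the separated molecules at ωB97X-D/def2-SVP//B3LYP-D3(BJ)/def2-SVP in the gas phase that comes to 22.7 kcal/mol. In this case set against B3LYP-D3(BJ)/def2-SVP, ωB97X-D/def2-SVP//B3LYP-D3(BJ)/def2-SVP raises the barrier, counted from the separated molecules, by 5.3 kcal/mol, both in electronic energy in the gas phase. With the second basis set the result is a barrier in electronic energy above the separated molecules at ωB97X-D/6-311+G(d,p)//B3LYP-D3(BJ)/def2-SVP in the gas phase that comes to 25.5 kcal/mol. For that one, set against B3LYP-D3(BJ)/def2-SVP, ωB97X-D/6-311+G(d,p)//B3LYP-D3(BJ)/def2-SVP raises the barrier, counted from the separated molecules, by 8.1 kcal/mol, both in electronic energy in the gas phase. The third basis set leaves you with a barrier in electronic energy above the separated molecules at ωB97X-D/def2-TZVP//B3LYP-D3(BJ)/def2-SVP in the gas phase that comes to 28.4 kcal/mol. For this level, set against B3LYP-D3(BJ)/def2-SVP, ωB97X-D/def2-TZVP//B3LYP-D3(BJ)/def2-SVP raises the barrier, counted from the separated molecules, by 11.0 kcal/mol, both in electronic energy in the gas phase.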